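`O=[CH:3][O:1][CH2:2][C:9](=[O:6])[NH2:8]`

Notes to self, formyl transfer with loss of formaldehyde. The bonds change in a ring of five atoms at the saddle point: O6, C3, O1, C2 and C9. The whole step is `O=[CH:3][O:1][CH2:2][C:9](=[O:6])[NH2:8]>>[O:1]=[CH2:2].O=[CH:3][O+:6]=[C-:9][NH2:8]`.

Reading the reactant `O=[CH:3][O:1][CH2:2][C:9](=[O:6])[NH2:8]`: C3 is the formyl carbon, held by the ester oxygen O1. O1 is bonded to the methylene carbon C2, and C2 is bonded to the amide carbon C9, which carries O6 and the amino nitrogen N8. Going round from O6 through C9, C2 and O1 to C3 gives the chain that closes into the ring.

What must happen, from the drawings alone. O6-C3 forms, so the formyl group ends up on the amide oxygen. O1-C3 breaks, which releases the formyl carbon from the ester oxygen. C9-C2 breaks, which cuts the methylene carbon away from the amide carbon. C2-O1 rises to a double bond, and that fragment leaves as `C=O`. What remains is `[NH2:8][C-:9]=[O+:6][CH:3]=O`, drawn with a formal positive charge on O6 and a formal negative charge on C9.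

So one bond is made and two are broken in one step. Two questions for these notes. How high is the barrier? How much does that number move when the level is changed while the structures stay as they were optimised?

Convention, stated one time for everything below: the level is B3LYP-D3(BJ)/def2-SVP in the gas phase and the energies are given in electronic energy, unless something else is named; a barrier is counted from the minimum at the reactant end of the path. The other levels are single points on those optimised structures.

Shifts come ahead of the absolute values. I start with the same functional minus its dispersion term: at B3LYP-D3(BJ)/def2-SVP, in electronic energy, the D3(BJ) dispersion term moves the barrier, counted from the minimum at the reactant end of the path, by 0.2 kcal/mol, which counts as about the same. Next level in line: set against B3LYP-D3(BJ)/def2-SVP, M06-2X/def2-TZVP//B3LYP-D3(BJ)/def2-SVP raises the barrier, counted from the minimum at the reactant end of the path, by 1.5 kcal/mol, both in electronic energy in the gas phase. Then the remaining one: set against B3LYP-D3(BJ)/def2-SVP, ωB97M-V/def2-TZVP//B3LYP-D3(BJ)/def2-SVP moves the barrier, counted from the minimum at the reactant end of the path, by 0.8 kcal/mol, which counts as about the same, both in electronic energy in the gas phase.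

Now the barriers themselves. According to the calculation, the barrier in electronic energy above the minimum at the reactant end of the path in the gas phase, always with the saddle point and the minima on both sides as optimised at B3LYP-D3(BJ)/def2-SVP, comes to 69.0 kcal/mol at B3LYP-D3(BJ)/def2-SVP, 69.3 kcal/mol at B3LYP/def2-SVP, 70.5 kcal/mol at M06-2X/def2-TZVP and 69.8 kcal/mol at ωB97M-V/def2-TZVP.

The reaction energies get their own paragraph, same order of levels. At the geometry's own level the calculation gives a 66.1 kcal/mol reaction energy in electronic energy between the minima at the two ends of the path at B3LYP-D3(BJ)/def2-SVP in the gas phase. Leaving the dispersion term out, it gives a 65.2 kcal/mol reaction energy in electronic energy between the minima at the two ends of the path at B3LYP/def2-SVP//B3LYP-D3(BJ)/def2-SVP in the gas phase. The next single point gives a 65.1 kcal/mol reaction energy in electronic energy between the minima at the two ends of the path at M06-2X/def2-TZVP//B3LYP-D3(BJ)/def2-SVP in the gas phase. The remaining single point gives a 64.1 kcal/mol reaction energy in electronic energy between the minima at the two ends of the path at ωB97M-V/def2-TZVP//B3LYP-D3(BJ)/def2-SVP in the gas phase.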